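`CC(=O)O[C:7](=[CH2:3])[CH2:9][N+:1](C)(C)[O-:5]`

You have two bonds to watch here, C3-O5 to be made and C9-N1 to be broken, in this reaction: `CC(=O)O[C:7](=[CH2:3])[CH2:9][N+:1](C)(C)[O-:5]>>CC(=O)O[C:7]([CH2:3][O:5][N:1](C)C)=[CH2:9]`. As drawn, from left to right, this step is a [2,3]-Meisenheimer rearrangement of an allylic amine oxide. What are you looking at on the left? One molecule, built on a chain of three carbons: C3, C7 and C9. C3 is a terminal methylene, joined to C7 by a double bond. C7 carries an acetoxy group through its ester oxygen, and C9 is a methylene that links C7 to N1. And the nitrogen? N1 bears two methyl groups and O5, with a formal positive charge on N1 and a formal negative charge on O5. What has to go with the two bonds you started from? C3-C7 drops to a single bond, and C7-C9 rises to a double bond. What is new in the product? C3 now bears O5, C9 is now the terminal methylene, and the formal charges on N1 and O5 are gone. On geometries from B3LYP-D3(BJ)/def2-SVP throughout: electronic energies in the gas phase, with barriers from the reactant at its lowest located minimum. This step's barrier is 28.8 kcal/mol at M06-2X/def2-TZVP and 27.2 kcal/mol at ωB97M-V/def2-TZVP: it moves by -1.6 kcal/mol. Computed alike, 91 steps of its class show a median move of -1.5 kcal/mol; between -1.9 kcal/mol and +0.1 kcal/mol fall eight of ten moves: this step lies inside that span. In size the class's median move, -1.5 kcal/mol, stays under the allowance, so the allowance matters more; the class's median added to the barrier at M06-2X/def2-TZVP estimates the barrier at ωB97M-V/def2-TZVP for a next step computed alike, 1.6 kcal/mol being the allowance: for eight of ten or more of the counted steps the allowance was enough. By themselves this step's two barriers differ by 1.6 kcal/mol; the sum with the median is 27.3 kcal/mol, 0.1 kcal/mol the distance left: within the allowance. The 91 steps counted do not include this step.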